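Let us begin with which groups sit where: `CC(C)/[CH:5]=[S+:6]/[O-:9].CC/[CH:4]=[CH:3]/C>>CC[C@@H:4]1[C@@H:5](C(C)C)[S:6][O:9][C@H:3]1C`. On the left, C5 carries an isopropyl group and one hydrogen and is double-bonded to S6. S6 carries the formal plus charge, and O9 on S6 carries the formal minus charge. In the alkene, C4 bears an ethyl group and C3 bears a methyl group, so each reacting carbon has one alkyl group and one hydrogen.

The step drawn here, read from left to right, is a 1,3-dipolar cycloaddition of a sulfine (a thiocarbonyl oxide) to an alkene.

Two bonds form, C5-C4 and O9-C3, and they close a five-membered ring of C3, C4, C5, S6 and O9. As drawn, C4-C3 drops to a single bond, and so does C5-S6.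

What could we have said from the drawing alone? The forecaster judged that the dipole would react reluctantly. It reasoned that the isopropyl group on C5 would donate electrons only weakly. It reasoned that the alkene would be unactivated. The forecaster concluded that neither partner would narrow the frontier-orbital gap, so the dipole should add with difficulty. For the overall energy change, the forecaster reasoned that trading two pi bonds for two sigma bonds would release energy. It reasoned that the weak sulfur-oxygen single bond in the ring should temper that release, so the reaction should be moderately downhill.

Now we need a convention for the board: barriers are counted from the separated molecules; unless something else is named they are given in electronic energy, in the gas phase, at ωB97M-V/def2-TZVP//B3LYP-D3(BJ)/def2-SVP. The saddle point then presents a barrier in electronic energy above the separated molecules at ωB97M-V/def2-TZVP//B3LYP-D3(BJ)/def2-SVP in the gas phase that comes to 18.7 kcal/mol. On the height of this climb, the blind forecast of 22.0 kcal/mol for the barrier in electronic energy above the separated molecules at ωB97M-V/def2-TZVP//B3LYP-D3(BJ)/def2-SVP in the gas phase lies 3.3 kcal/mol over the calculated value.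

But which energy do we mean when we say barrier? Adding the zero-point term, we write a barrier in electronic energy with zero-point energy above the separated molecules at ωB97M-V/def2-TZVP//B3LYP-D3(BJ)/def2-SVP in the gas phase that comes to 20.2 kcal/mol. The enthalpy of activation is the heat that must go into taking the starting molecules to the saddle point at constant pressure. For that quantity we have a barrier in enthalpy above the separated molecules at ωB97M-V/def2-TZVP//B3LYP-D3(BJ)/def2-SVP in the gas phase that comes to 19.5 kcal/mol. The free-energy column opens with a barrier in free energy (harmonic, 1 atm) above the separated molecules at ωB97M-V/def2-TZVP//B3LYP-D3(BJ)/def2-SVP in the gas phase that comes to 33.5 kcal/mol. Treating the low modes differently gives a barrier in free energy (low modes after Grimme, 1 atm) above the separated molecules at ωB97M-V/def2-TZVP//B3LYP-D3(BJ)/def2-SVP in the gas phase that comes to 34.2 kcal/mol. With the other standard state we write a barrier in free energy (harmonic, 1 M) above the separated molecules at ωB97M-V/def2-TZVP//B3LYP-D3(BJ)/def2-SVP in the gas phase that comes to 31.7 kcal/mol. Both choices at once give a barrier in free energy (low modes after Grimme, 1 M) above the separated molecules at ωB97M-V/def2-TZVP//B3LYP-D3(BJ)/def2-SVP in the gas phase that comes to 32.3 kcal/mol.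

Where do we start counting? The two partners also form a complex, and that minimum is a starting point of its own. From there the calculation has a barrier in electronic energy above the complex of the two partners at ωB97M-V/def2-TZVP//B3LYP-D3(BJ)/def2-SVP in the gas phase that comes to 22.2 kcal/mol. The same complex carries a barrier in free energy (harmonic, 1 atm) above the complex of the two partners at ωB97M-V/def2-TZVP//B3LYP-D3(BJ)/def2-SVP in the gas phase that comes to 26.7 kcal/mol.

Now to where the step leads. The two sides show a -36.3 kcal/mol reaction energy in electronic energy between the separate, relaxed molecules of the two sides at ωB97M-V/def2-TZVP//B3LYP-D3(BJ)/def2-SVP in the gas phase. The path shows a -31.8 kcal/mol reaction energy in electronic energy between the minima at the two ends of the path at ωB97M-V/def2-TZVP//B3LYP-D3(BJ)/def2-SVP in the gas phase. Our geometry method shows a -37.4 kcal/mol reaction energy in electronic energy between the minima at the two ends of the path at B3LYP-D3(BJ)/def2-SVP in the gas phase. The blind forecast of -18.0 kcal/mol for the reaction energy in electronic energy between the separate, relaxed molecules of the two sides at ωB97M-V/def2-TZVP//B3LYP-D3(BJ)/def2-SVP in the gas phase lies 18.3 kcal/mol over the calculated value.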